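What exactly changes in this step: `C[C:9](=[O:1])/[CH:4]=[C:3](/C1OCCO1)[CH3:2]>>C/[C:9]([OH:1])=[CH:4]/[C:3](C1OCCO1)=[CH2:2]`?

Start with the left side, where C9 carries the carbonyl oxygen O1 and a methyl group, while C3, double-bonded to C4, carries the methyl carbon C2 and a dioxolane ring. That ring has five members, two of them oxygen atoms.

The step drawn here, read from left to right, is a [1,5] sigmatropic shift of hydrogen from a methyl group, cis to the carbonyl group, to the oxygen of an enone or enal, giving a dienol.

The reactant is a methyl ketone with C9 bonded to C4, and C4 bears one hydrogen; H2 is one of the three hydrogens on C2. The product is a dienol: C9 bears a hydroxyl group beside its methyl group, and C2 is a methylene end with two hydrogens. New on the product side is H2-O1, and H2-C2 is gone; H2 passes from C2 to O1. C2-C3 rises to a double bond, and C4-C9 rises to a double bond. C3-C4 drops to a single bond, and C9-O1 drops to a single bond.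

By reaction energy is meant the difference between the reactant and the product, each at its lowest located minimum; one set of geometries, optimised at B3LYP-D3(BJ)/def2-SVP, serves both levels; the energies are electronic, in the gas phase. This step's reaction energy reads 6.1 kcal/mol at M06-2X/def2-TZVP and 7.7 kcal/mol at ωB97M-V/def2-TZVP, a shift of +1.6 kcal/mol. In this class, with 153 steps counted, shifts run from +1.5 kcal/mol to +2.0 kcal/mol in eight cases of ten, with a median of +1.8 kcal/mol; this step, one of those counted, lies inside that span. As to a further step of the class, the reaction energy at ωB97M-V/def2-TZVP is estimated as the one at M06-2X/def2-TZVP plus 1.8 kcal/mol; the margin is 0.3 kcal/mol, as far as that span reaches from the median; such a margin covers the move from one level to the other and says nothing of the error left at the second. This step by the rule: 6.1 kcal/mol plus 1.8 kcal/mol comes to 7.9 kcal/mol, against 7.7 kcal/mol at ωB97M-V/def2-TZVP, a gap of 0.2 kcal/mol, inside the margin.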